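`CC(C)O/[CH:9]=[CH:3]\[CH2:2][O:8][C:7]#[N:4]>>CC(C)O[C@@H:9]([CH:3]=[CH2:2])[N:4]=[C:7]=[O:8]`

`COC/[CH:9]=[CH:3]\[CH2:2][O:8][C:7]#[N:4]>>COC[C@H:9]([CH:3]=[CH2:2])[N:4]=[C:7]=[O:8]`

Each of the two reactions drawn here, read from left to right, is a [3,3]-sigmatropic rearrangement of an allylic cyanate or thiocyanate to an isocyanate or isothiocyanate.

One change separates the two structures, and it sits on C9: the isopropoxy member carries an isopropoxy group there, the methoxymethyl member a methoxymethyl group. So in the isopropoxy member an oxygen is bonded straight to C9, while in the methoxymethyl member a methylene carbon is, and the methoxy oxygen hangs on that carbon. The rest of the reactant is common to both. Each molecule has the double bond C3-C9, then C3 joined to the methylene carbon C2, and C2 joined to O8 of the cyanate group, whose C7 is triply bonded to N4. In both reactions the new bond N4-C9 forms and O8-C2 breaks. That puts the changed group on an atom that gains a bond. C3-C9 drops to a single bond and C2-C3 rises to a double bond. On the other side of the ring of reacting atoms, C7-O8 rises to a double bond and N4-C7 goes from triple to double. Each product is an isocyanate: C9 is a stereocentre bearing a hydrogen, its group, N4 of the isocyanate and a vinyl group made of C3 and C2.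

For either member a barrier is the height above the reactant at its lowest located minimum; electronic energy and the level B3LYP-D3(BJ)/def2-SVP hold for every barrier here; the energies in both media rest on the geometries optimised in the gas phase; two barriers that lie 1.0 kcal/mol or less apart count as too close to call.

In the gas phase the barrier is 9.3 kcal/mol for the isopropoxy member and 16.6 kcal/mol for the methoxymethyl member; the gap is 7.3 kcal/mol, and the lower barrier is the isopropoxy member's.

The isopropoxy member's barrier stands at 7.5 kcal/mol and the methoxymethyl member's at 15.6 kcal/mol in a conductor-like polarizable continuum model of toluene; the isopropoxy member's is the lower by 8.1 kcal/mol.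

From the gas phase to the conductor-like model of toluene the isopropoxy member's barrier moves by -1.8 kcal/mol and the methoxymethyl member's by -1.0 kcal/mol; the methoxymethyl member's barrier less the isopropoxy member's makes a gap of +7.3 kcal/mol before the change and of +8.1 kcal/mol after, a move of 0.8 kcal/mol.

Taking the counted pairs of the class together, 206 pairs of 148 reactions, the median size of a barrier's move is 0.6 kcal/mol, that of a gap's move 0.4 kcal/mol; 1.1 kcal/mol or less holds for eight of ten gaps; where the gap is called in the gas phase, in 141 pairs, the order holds in the conductor-like model of toluene in 137, turns in none and is too close to call in 4; this pair is one of those counted.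

Where a further pair of the class comes in, the gap in the conductor-like model of toluene is usually found within 1.1 kcal/mol of the gap in the gas phase; the barriers themselves move somewhat further: 0.6 kcal/mol in the median against 0.4 kcal/mol, less than twice as far; these numbers leave aside how near the continuum model comes to the truth.

This pair's own move of the gap, 0.8 kcal/mol, lies within the 1.1 kcal/mol of eight in ten; the pair's order holds: the isopropoxy member has the lower barrier in the gas phase and in the conductor-like model of toluene.

How often such an estimate holds was counted on some computed cases of the class; for further cases it may hold less often.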